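`N[C@H:7]([C:1]#[N:4])[CH2:3][OH:8]`

The one change is on the nitrogen attached to C7: the amino member `[N:4]#[C:1][C@@H:7](N)[CH2:3][OH:8]` carries two hydrogens there, and the methylamino member `CN[C@H:7]([C:1]#[N:4])[CH2:3][OH:8]` has a methyl group in place of one of them. C7 is a reacting atom. The varied group is bonded directly to it, and the new methyl carbon stands two bonds away from C7.

What happens in the step can be read from the labelled reaction `N[C@H:7]([C:1]#[N:4])[CH2:3][OH:8]>>[O:8]=[CH2:3].N[CH:7]=[C:1]=[NH:4]`. O8-H8 breaks, N4-H8 forms, and C7-C3 breaks. The reacting atoms H8, O8, C3, C7, C1 and N4 make up a ring of six at the transition state. Formaldehyde leaves, and what remains holds C7, C1 and N4 in a cumulated chain with the former H8 on N4.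

How high is the barrier, and what does the methyl group do to it? For what comes next, energies are given in electronic energy at ωB97M-V/def2-TZVP//B3LYP-D3(BJ)/def2-SVP in the gas phase, unless something else is named, and a barrier is counted from the minimum at the reactant end of the path. At this level of theory, the barrier for the amino member, 53.5 kcal/mol, and that for the methylamino member, 53.7 kcal/mol, are about the same.

Where does the step end for each member? The calculation gives the answer that the reaction energy between the minima at the two ends of the path at ωB97M-V/def2-TZVP for the amino member, 42.5 kcal/mol, and that for the methylamino member, 43.0 kcal/mol, are about the same.

Now the transition states. Throughout, by bond order is meant the Wiberg bond order in the IAO basis, by charge the IAO charge, at B3LYP-D3(BJ)/def2-SVP. The group stands on C7. C7-C3 is the bond to ask about at the start. How far has it come, set against the hydrogen transfer? For the amino member the calculation finds that C7-C3 and O8-H8 are about equally far along at the transition state of the amino member, and that O8-H8 and N4-H8 are about equally far along at the transition state of the amino member.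

What of the hydrogen transfer in the methylamino member? There the calculation finds that O8-H8 and N4-H8 are about equally far along at the transition state of the methylamino member.

How far along the path do the two saddle points stand? By the bond orders at this level, the transition state is late in both members.

What remains is the charge on each reacting atom, the mean progress of the bonds and the evenness of their change. The amino member shows -0.12 e on C7 at the transition state of the amino member and a synchronicity of 0.98 at the transition state of the amino member. Across all of these quantities the calculation finds that the two members are about the same in the mean share of their change in bond order that the three forming and breaking bonds have made, the charge on H8, the charge on O8, the charge on C3, the charge on C7, the charge on N4 and the synchronicity, all at the transition state.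

Back to the question of what the methyl group does to the barrier: at this level of theory, the barrier in electronic energy above the minimum at the reactant end of the path at ωB97M-V/def2-TZVP//B3LYP-D3(BJ)/def2-SVP in the gas phase of the methylamino member and that of the amino member lie 0.2 kcal/mol apart, which counts as about the same.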